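Question: how does formaldehyde insert into the bond between the carbamate oxygen and the cyano carbon, where does the transition state lie on the path, and how high is the barrier?

The answer starts from the structures as drawn. One partner is `[O:8]=[CH2:2]`, in which C2 carries two hydrogens and a double bond to O8. The other is `N#[C:9][O:7]C(N)=O`. In it O7 sits between two carbons: on one side C9, which is triply bonded to nitrogen, and on the other the carbonyl carbon of the carbamate, which also bears an amino group. The product is `N#[C:9][O:8][CH2:2][O:7]C(N)=O`. Reading from one drawing to the other, C2-O7 forms, O8-C9 forms, O7-C9 breaks, and C2-O8 drops to a single bond. The cyano group thus moves from O7 to O8, and a methylene group ends up between the two oxygens. The reacting atoms C2, O8, C9 and O7 form a ring of four atoms at the transition state.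

From the structures alone, the forecaster reasoned that C9 should be the electrophilic site, since it carries both the cyano nitrogen and an acylated oxygen. It reasoned that O8 could therefore add to C9 at the outset, and that this addition would push electron density into the cyano group and weaken the old link to O7. The making of O8-C9 was expected to run ahead of the cutting of O7-C9. The forecaster judged O7 a poor nucleophile, since it is flanked by a carbonyl group and the cyano carbon, so its attack on C2 was expected to wait for the loosening at C9. The forecaster pictured a path in two stages through a single saddle point. The forecaster argued that charge separation in a four-centre arrangement should cost energy, and it guessed a barrier on those grounds. The saddle point was expected to sit midway.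

Now the path itself, from the reactant end. Two conventions apply: what follows is electronic energy at B3LYP-D3(BJ)/def2-SVP in the gas phase wherever nothing else is named, with each barrier counted from the complex of the two partners, and the charges are IAO charges and the bond orders are of Wiberg's kind, in the IAO basis. The place to look at the start is the pair of contacts across the ring, set against the old bond at C9: 2% into the stretch of the path in which the bonds change, the electronic energy at B3LYP-D3(BJ)/def2-SVP in the gas phase stands at 21.5 kcal/mol above the complex of the two partners; C2-O7 is 2.19 Å long (bond order 0.06), O8-C9 is 2.20 Å long (0.06), O7-C9 is 1.30 Å long (1.11).

The next thing to locate is the top of the path. The transition state lies at 49% of the stretch of the path in which the bonds change. The climb to it is a barrier in electronic energy above the complex of the two partners at B3LYP-D3(BJ)/def2-SVP in the gas phase that comes to 50.7 kcal/mol. A second level on the same geometry gives a barrier in electronic energy above the complex of the two partners at ωB97M-V/def2-TZVP//B3LYP-D3(BJ)/def2-SVP in the gas phase that comes to 51.9 kcal/mol. On the height, the blind forecast of 29.0 kcal/mol for the barrier in electronic energy above the complex of the two partners at B3LYP-D3(BJ)/def2-SVP in the gas phase lies 21.7 kcal/mol under the calculated value. As for the place of the saddle point, the blind forecast that the transition state would be central holds: judged by how far the bond changes have come, the transition state is central.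

Beyond the top, the bond to watch is O7-C9, beside the two new links to C2 and C9: 74% into the stretch of the path in which the bonds change, the electronic energy at B3LYP-D3(BJ)/def2-SVP in the gas phase stands at 33.9 kcal/mol above the complex of the two partners; C2-O7 is 1.52 Å long (bond order 0.85), O8-C9 is 1.42 Å long (0.93), O7-C9 is 1.66 Å long (0.42).

What remains is the timing of the bond changes. For the two forming bonds, along the path C2-O7 and O8-C9 change together. The blind forecast that the path would run in two stages does not hold: along the path the bonds change in one stage. Concerning the sequence at C9: the forecast that O8-C9 would change before O7-C9 along the path has the numbers leaning in its favour: they put O8-C9 ahead beyond the top, though not by enough on every measure for a firm call.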